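Which bonds have to be made and broken in `COC(=O)C[C:2]1=[C:4](Cl)[CH2:9][C:6](=[O:7])[CH2:8]1>>COC(=O)C[C:2]([C:4](Cl)=[CH2:9])=[CH2:8].[C-:6]#[O+:7]`?

As drawn, from left to right, this step is a cheletropic loss of carbon monoxide from a cyclic ketone to a diene.

C9-C6 and C8-C6 break, and no pair of atoms on the product side is joined that stood apart in the reactant.

What is the reactant? It is a five-membered cyclic ketone with one double bond in the ring. The ring runs through C2, C4, C9, C6 and C8 and closes back on C2. The ketone carbon C6 carries O7 and lies between the methylene carbons C9 and C8, and the ring double bond is C4-C2.

What sits on the two doubly bonded ring carbons? C4 bears a chlorine atom. C2 bears a methylene group that leads to a methyl ester group.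

What is the organic product? It is an open-chain diene with C8 and C9 as its two methylene ends and C2 and C4 between them. C9-C4 rises to a double bond, C2-C8 rises to a double bond, and C4-C2 drops to a single bond.

What becomes of C6 and O7? They leave as a separate molecule, carbon monoxide. C6-O7 rises to a triple bond, with a formal negative charge on C6 and a formal positive charge on O7.

The two levels differ in how the energy is computed, not in the structures: the geometries are those of B3LYP-D3(BJ)/def2-SVP; by reaction energy is meant the difference between the separate, relaxed molecules of the two sides; all energies are electronic energies in the gas phase.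

At B3LYP-D3(BJ)/def2-SVP this step's reaction energy is 32.2 kcal/mol; at B3LYP-D3(BJ)/def2-TZVP it is 26.0 kcal/mol; the shift is -6.2 kcal/mol.

For this class (454 counted steps), the shift has a median of -6.3 kcal/mol, eight of ten from -6.9 kcal/mol to -5.6 kcal/mol; this step, one of those counted, lies inside that span.

As to a further step of the class, take 6.3 kcal/mol off the value at B3LYP-D3(BJ)/def2-SVP, and the result estimates that step's reaction energy at B3LYP-D3(BJ)/def2-TZVP; 0.7 kcal/mol is the margin, that span's farthest reach from its median; what the margin covers is the shift's spread among the counted steps, not the error of either level.

This step by the rule: 32.2 kcal/mol less 6.3 kcal/mol comes to 25.9 kcal/mol; the calculation at B3LYP-D3(BJ)/def2-TZVP has 26.0 kcal/mol; the two values lie 0.1 kcal/mol apart, inside the margin.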